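What barrier does the step `CC(=O)[CH:1]=[N+:3]=[N-:5].COC[CH:7]=[C:6](C)C>>COC[C@@H:7]1[C@H:1](C(C)=O)[N:3]=[N:5][C:6]1(C)C` have, and what does its transition state look like?

The forecaster thought of an addition of the diazo group across the carbon-carbon double bond that would close a ring of five atoms. The step drawn here, read from left to right, is a 1,3-dipolar cycloaddition of a diazo compound to an alkene. Partner A is `CC(=O)[CH:1]=[N+:3]=[N-:5]`, which bears C1, N3 and N5, and partner B is `COC[CH:7]=[C:6](C)C`, which bears C6 and C7.

The structures can be read as follows. C1 carries the acetyl group and one hydrogen, and it is bonded to N3, which in turn is bonded to the terminal nitrogen N5. C7 carries the methoxymethyl group and one hydrogen, and its double bond runs to C6, which carries two methyl groups. Two bonds form in the step: C1-C7 joins the diazo carbon to one alkene carbon, and N5-C6 joins the terminal nitrogen to the other alkene carbon. C1-N3 drops to a single bond, and C7-C6 drops to a single bond. The ring of the product holds C1, N3, N5, C6 and C7, which makes five atoms, with a double bond between N3 and N5. The acetyl group, the methoxymethyl group and the two methyl groups all stay outside that ring, on its carbons.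

The forecaster reasoned that the acetyl group should lower the empty orbital of the dipole and make N5 electrophilic. It reasoned that the two methyl groups and the methoxymethyl group should make the alkene relatively electron rich. The forecaster concluded that such a dipole and such an alkene should be electronically matched. It expected the trisubstituted alkene to add a cost to the barrier all the same. The forecaster judged the barrier from the balance of that match and that cost.

For the geometry, the forecaster argued that C6 could best stabilise developing positive character, which should favour nitrogen attaching there. It reasoned that the two methyl groups on C6 would also slow the closure of N5-C6. The forecaster expected C1-C7 to be the shorter of the two forming bonds at the transition state and N5-C6 to be the longer one. Both lengths were expected to place the transition state in the central region of the path.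

Now to the calculation. The path has a single stage. The transition state is the s-cis one, with the oxygen of the carbonyl group on C1 on the same side of its bond to C1 as the double bond C1-N3, and its reacting atoms form a ring of five atoms.

The optimised structure shows C1-C7 at 2.27 Å at the transition state. The forecast of 2.22 Å for C1-C7 proved 0.05 Å too short, which counts as a hit. At the nitrogen end of the dipole the structure has N5-C6 at 2.13 Å. The forecast of 2.52 Å for N5-C6 proved 0.39 Å too long. In the product the ring has C1-C7 at 1.54 Å at the product end of the path and N5-C6 at 1.50 Å.

The next question is how far the bonds have come. Bond orders are Wiberg bond orders in the IAO basis and charges are IAO charges, at B3LYP-D3(BJ)/def2-SVP. The bond order of C1-C7 at the transition state, 0.36, and that of N5-C6, 0.35, are about the same. Among the bonds of the two partners the transition state has C1-N3 with a bond order of 1.21 at the transition state, C7-C6 with a bond order of 1.46 and N3-N5 with a bond order of 2.26. Along the path C1-C7 and N5-C6 change together. The computed path gives a synchronicity of 1.00 at the transition state. N5-C6 and C1-C7 are about equally far along at the transition state. The two forming bonds have made 37% of their change in bond order on average at the transition state. The blind forecast that the transition state would be central does not hold: the transition state is early.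

That leaves the energies. Unless something else is named, barriers are counted from the separated molecules and given in electronic energy, in the gas phase, at ωB97M-V/def2-TZVP//B3LYP-D3(BJ)/def2-SVP. The step from end to end comes to a -34.9 kcal/mol reaction energy between the separate, relaxed molecules of the two sides, in electronic energy at ωB97M-V/def2-TZVP//B3LYP-D3(BJ)/def2-SVP in the gas phase. Reaching the transition state costs distortion in both partners, and the electronic distortion energy of partner A at B3LYP-D3(BJ)/def2-SVP in the gas phase, 26.9 kcal/mol, is larger than that of partner B, 11.5 kcal/mol. The contact between them brings an electronic interaction energy of -25.3 kcal/mol between the two distorted partners at the transition state at B3LYP-D3(BJ)/def2-SVP in the gas phase. As for the surroundings, going from the gas phase to the SMD (solvation model based on density) continuum model of toluene at B3LYP-D3(BJ)/def2-SVP, in electronic energy, raises the barrier, counted from the separated molecules, by 1.1 kcal/mol. Likewise, going from the gas phase to the SMD (solvation model based on density) continuum model of acetonitrile at B3LYP-D3(BJ)/def2-SVP, in electronic energy, raises the barrier, counted from the separated molecules, by 1.6 kcal/mol.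

Finally the climb itself: the barrier in electronic energy above the separated molecules in the gas phase, always with the saddle point and the minima on both sides as optimised at B3LYP-D3(BJ)/def2-SVP, comes to 13.2 kcal/mol at B3LYP-D3(BJ)/def2-SVP, 20.4 kcal/mol at M06-2X/def2-TZVP, 13.2 kcal/mol at PBE0-D3(BJ)/def2-SVP, 22.3 kcal/mol at ωB97X-D/def2-TZVP and 18.9 kcal/mol at ωB97M-V/def2-TZVP. The blind forecast of 20.5 kcal/mol for the barrier in electronic energy above the separated molecules at ωB97M-V/def2-TZVP//B3LYP-D3(BJ)/def2-SVP in the gas phase proved 1.6 kcal/mol too high, which counts as a hit.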